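Bonds to sort out in `O=[C:8](O)[N:4]1C[C:3](=[N:6]O)C1>>O=[C:8](O)[N:6](O)[C:3]12C[N:4]1C2`: N4-C3 forms, C8-N6 forms, N4-C8 breaks, and C3-N6 drops to a single bond. Its class: steps of two public data sets, computed anew, in which bonds between the same elements form, break and change their order in the same pattern. Start with the reactant, `O=[C:8](O)[N:4]1C[C:3](=[N:6]O)C1`. It is an azetidine, a four-membered ring that runs from the ring nitrogen N4 through a methylene to C3, then through a second methylene back to N4. N4 is bonded to those two methylenes and to C8. C8 carries a carbonyl oxygen and a hydroxyl group, which makes this end of the molecule a carbamic acid. C3 is the ring atom that shares no bond with N4. It has a double bond to N6 outside the ring, and N6 bears a hydroxyl group, so this end is an oxime. Both structures are drawn neutral, with no formal charge on any atom, and the two sides hold the same atoms: the step is an isomerisation. Neither hydroxyl group, the carbonyl oxygen nor either methylene is among the bonds that change. The product is `O=[C:8](O)[N:6](O)[C:3]12C[N:4]1C2`. New in it is the bond N4-C3, which joins the two ring atoms that had the methylenes between them. This gives two three-membered rings sharing that bond, an azabicyclobutane. C3 now bears N6 by a single bond, and N6 carries its hydroxyl group and the carboxylic acid group on C8. At the transition state the reacting atoms N4, C3, N6 and C8 form a ring of four atoms. On geometries from B3LYP-D3(BJ)/def2-SVP throughout: electronic energies in the gas phase, with barriers from the minimum at the reactant end of the path. From B3LYP/def2-SVP to B3LYP-D3(BJ)/def2-SVP this step's barrier goes from 88.7 kcal/mol to 87.0 kcal/mol: by -1.7 kcal/mol. For that change the class's median is -0.6 kcal/mol over 101 steps computed alike; eight of ten lie between -1.7 kcal/mol and +0.2 kcal/mol; this step lies at the lower edge of that span. For a next step of this class computed alike: add the class's median to the barrier at B3LYP/def2-SVP and allow for 1.1 kcal/mol: in eight of ten or more of these steps the sum lay that near the barrier at B3LYP-D3(BJ)/def2-SVP. For this step the sum is 88.1 kcal/mol and the barrier at B3LYP-D3(BJ)/def2-SVP 87.0 kcal/mol: 1.1 kcal/mol apart, within the allowance; with nothing added the two barriers lie 1.7 kcal/mol apart; this step is one of the 101 steps counted.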